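`NC(=O)[CH2:3]/[CH:7]=[CH:1]\[CH:11]=[CH:2]/[CH:5]=[CH2:4]>>NC(=O)/[CH:3]=[CH:7]/[CH:1]=[CH:11]\[CH:2]=[CH:5]/[CH3:4]`

`C1CC([CH2:3]/[CH:7]=[CH:1]\[CH:11]=[CH:2]/[CH:5]=[CH2:4])C1>>C1CC(/[CH:3]=[CH:7]/[CH:1]=[CH:11]\[CH:2]=[CH:5]/[CH3:4])C1`

As drawn, from left to right, either reaction is a [1,7]-sigmatropic hydrogen shift.

What stays the same in both reactions is an open chain of seven carbon atoms, running from C3 through C7, C1, C11, C2 and C5 to C4. In each reactant, C3 is a saturated carbon that carries the hydrogen H3, and the chain has double bonds at C7-C1, C11-C2 and C5-C4, with C4 as its methylene end. In the same step, H3-C4 forms and H3-C3 breaks, so H3 passes from one end of the chain to the other. C3-C7, C1-C11 and C2-C5 each rise to a double bond, while C7-C1, C11-C2 and C5-C4 each drop to a single bond. The one group that is changed stands directly on C3, a reacting atom. In the carbamoyl member it is the carbamoyl group, whose carbon bears a doubly bonded oxygen and an amino nitrogen and is joined to C3. In the cyclobutyl member it is a saturated ring of four carbons, joined to C3 through one ring atom. Each product has a methyl end at C4, and its group stands on the doubly bonded C3.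

The geometries come from B3LYP-D3(BJ)/def2-SVP for both levels; the zero of both barriers is the reactant at its lowest located minimum; which barrier is the lower is said only for gaps over 1.0 kcal/mol; the barriers are given in electronic energy, in the gas phase.

The carbamoyl member comes to a barrier of 20.9 kcal/mol at B3LYP/def2-SVP, the cyclobutyl member to one of 23.0 kcal/mol: the two lie 2.1 kcal/mol apart, and the carbamoyl member has the lower barrier.

At B3LYP-D3(BJ)/def2-SVP one finds a barrier of 18.9 kcal/mol for the carbamoyl member and of 20.7 kcal/mol for the cyclobutyl member; the carbamoyl member's is the lower by 1.8 kcal/mol.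

From B3LYP/def2-SVP to B3LYP-D3(BJ)/def2-SVP the carbamoyl member's barrier moves by -2.0 kcal/mol and the cyclobutyl member's by -2.3 kcal/mol: the gap (the cyclobutyl member's barrier less the carbamoyl member's) goes from +2.1 kcal/mol to +1.8 kcal/mol and so moves by 0.3 kcal/mol.

Across 164 counted pairs of 66 reactions in this class, the same change of level moves a barrier by 2.3 kcal/mol in the median and a pair's gap by 0.3 kcal/mol, sizes without sign; eight of ten gaps move by 0.5 kcal/mol or less; of the 94 pairs whose gap is called at B3LYP/def2-SVP, the order at B3LYP-D3(BJ)/def2-SVP is the same in 88, the reverse in 1 and too close to call in 5; this pair is one of those counted.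

If a further pair of this class is in question, the gap at B3LYP-D3(BJ)/def2-SVP is estimated as the gap at B3LYP/def2-SVP, plus or minus 0.5 kcal/mol in eight cases of ten; against a gap's 0.3 kcal/mol, a barrier's own median move is 2.3 kcal/mol: twice as much or more; these numbers are on the change of level alone, not on how true either level is.

Here the gap moves by 0.3 kcal/mol, which is within the allowance of 0.5 kcal/mol; the order of the two holds, with the carbamoyl member the lower at B3LYP/def2-SVP as at B3LYP-D3(BJ)/def2-SVP.

How often such an estimate holds was counted on some computed cases of the class; for further cases it may hold less often.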